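At the reactant end of the path there are two molecules, and the drawing already says which atoms have to meet. The reaction as drawn is `CC(=O)[C:3]#[N+:4][S-:7].O=S(=O)(c1ccc(Cl)cc1)[C:6]#[N:1]>>CC(=O)[c:3]1[n:4][s:7][c:6](S(=O)(=O)c2ccc(Cl)cc2)[n:1]1`. On the left, the first molecule has a chain of three atoms, C3, N4 and S7, with a triple bond between C3 and N4, a positive charge on N4 and a negative charge on S7. An acetyl group hangs on C3. The second molecule carries a cyano group, C6 triple-bonded to N1, and C6 is tied to the sulfur of a sulfonyl group that bears a chlorophenyl ring. The step drawn here, read from left to right, is a 1,3-dipolar cycloaddition of a nitrile sulfide to a nitrile.

Now the bookkeeping, as I would do it for any scheme. Two bonds form: C3-N1 and S7-C6. These tie both ends of the first molecule to both atoms of the cyano group. The molecule drawn on the right has a new ring of five atoms. C3, N4, S7, C6 and N1 make up that ring. The charges drawn on N4 and S7 are gone in it. The acetyl group stays on C3 and the sulfonyl group stays on C6. C3-N4 and N1-C6 are drawn as triple bonds on the left and as ring bonds on the right.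

Two conventions for the numbers come next. Bond orders are Wiberg bond orders in the IAO basis and charges are IAO charges. Barriers are counted from the complex of the two partners; unless something else is named they are given in electronic energy, in the gas phase, at B3LYP-D3(BJ)/def2-SVP.

Where does the transition state lie on the way from two molecules to one ring? The transition state comes at 36% of the stretch of the path in which the bonds change. At that point, what do C3-N1 and S7-C6 look like? 36% into the stretch of the path in which the bonds change, the electronic energy at B3LYP-D3(BJ)/def2-SVP in the gas phase stands at 4.0 kcal/mol above the complex of the two partners; C3-N1 is 2.32 Å long (bond order 0.18), S7-C6 is 2.46 Å long (0.29). How high is the climb, then? The calculation gives a barrier of 4.0 kcal/mol in electronic energy above the complex of the two partners at B3LYP-D3(BJ)/def2-SVP in the gas phase. Right beside it stands a barrier of 5.9 kcal/mol in electronic energy above the complex of the two partners at ωB97M-V/def2-TZVP//B3LYP-D3(BJ)/def2-SVP in the gas phase. How far have the two forming bonds moved at the transition state? The two forming bonds have made 18% of their change in bond order at the transition state, on average: by that measure (under 40% early, over 60% late) it is early; where it lies on the way, in per cent of the stretch, is another measure. Along the path the bonds change in one stage.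

For the next look, stay with C3-N1 and S7-C6, the two bonds that close the ring. 76% into the stretch of the path in which the bonds change, the electronic energy at B3LYP-D3(BJ)/def2-SVP in the gas phase stands at 17.4 kcal/mol below the complex of the two partners; C3-N1 is 1.73 Å long (bond order 0.81), S7-C6 is 2.04 Å long (0.81). The point at 76% of that stretch is not the path's end: its energy stands 35.2 kcal/mol above the minimum at the product end of the path. The step as drawn carries a -52.6 kcal/mol reaction energy in electronic energy between the minima at the two ends of the path at B3LYP-D3(BJ)/def2-SVP in the gas phase. For steps of this kind the more reliable ωB97M-V/def2-TZVP puts the reaction energy about 8 kcal/mol lower than B3LYP-D3(BJ)/def2-SVP does, which would make it about -61 kcal/mol for this step.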